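`c1cc([C:9](/[CH:1]=[CH:5]/COC[CH:6]=[CH2:4])=[CH2:3])ccn1`

Let us start with what you can read straight off the drawing. C9 carries a pyridine ring and is joined to the methylene end C3 and to C1. C1 is double-bonded to C5, and C5 carries a chain of methylene, oxygen and methylene that ends at C6. C6 in turn is double-bonded to the methylene end C4. Here is the step as drawn: `c1cc([C:9](/[CH:1]=[CH:5]/COC[CH:6]=[CH2:4])=[CH2:3])ccn1>>c1cc([C:9]2=[CH:1][C@H:5]3COC[C@H:6]3[CH2:4][CH2:3]2)ccn1`.

As drawn, from left to right, this step is an intramolecular Diels-Alder reaction.

The product holds a six-membered carbon ring fused to a five-membered ring that contains the oxygen. Two bonds form, C5-C6 and C3-C4. C1-C9 rises to a double bond, and C5-C1, C9-C3 and C6-C4 each drop to a single bond.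

What would you expect from the structures alone? The forecaster reasoned that neither partner was electronically activated, so that distorting both pi systems would be the main cost of the barrier. The forecaster reasoned that the tether would hold C5 and C6 close, so that the oxygen-containing ring would close first. It reasoned, mistakenly, that the pyridine ring should stabilize any partial charge or radical character left at C9 if C3-C4 lagged; in the resulting allyl unit such character would sit on the ends, C1 and C3, not on the middle carbon C9. The forecaster concluded that C5-C6 would form first. The forecaster assumed a roughly thermoneutral to mildly exothermic reaction, so the transition state should sit centrally along the path. It expected one stage through a single saddle point, with no intermediate.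

Now you follow the path itself. Unless something else is named, an energy here is an electronic energy at B3LYP-D3(BJ)/def2-SVP in the gas phase, and a barrier is counted from the minimum at the reactant end of the path. Also, by bond order is meant the Wiberg bond order in the IAO basis. Keep your eye on C5-C6 and C3-C4. At 24% of the stretch of the path in which the bonds change the electronic energy at B3LYP-D3(BJ)/def2-SVP in the gas phase is 13.0 kcal/mol above the minimum at the reactant end of the path, with C5-C6 at 2.52 Å (bond order 0.12), C3-C4 at 2.42 Å (0.17).

Where does the transition state lie? The transition state lies at 42% of the stretch of the path in which the bonds change. For the climb to that saddle point the calculation gives a barrier of 16.2 kcal/mol in electronic energy above the minimum at the reactant end of the path at B3LYP-D3(BJ)/def2-SVP in the gas phase. Beside it stands a barrier of 21.5 kcal/mol in electronic energy above the minimum at the reactant end of the path at ωB97M-V/def2-TZVP//B3LYP-D3(BJ)/def2-SVP in the gas phase. For the height, the blind forecast of 24.0 kcal/mol for the barrier in electronic energy above the minimum at the reactant end of the path at B3LYP-D3(BJ)/def2-SVP in the gas phase was 7.8 kcal/mol too high. On the position of the saddle point, the blind forecast that the transition state would be central does not hold: judged by how far the bond changes have come, the transition state is early.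

And the two new bonds, do they change together or one after the other? C5-C6 reaches half of its change at 57% of the stretch of the path in which the bonds change, and C3-C4 reaches half of its change at 49% of that stretch. On the sequence, the blind forecast that C5-C6 would change before C3-C4 along the path has the numbers leaning against it: they put C3-C4 ahead, though not by enough on every measure for a firm call. The forecast that the path would run in one stage holds: along the path the bonds change in one stage.

Look again at C5-C6 and C3-C4. At 49% of the stretch of the path in which the bonds change the electronic energy at B3LYP-D3(BJ)/def2-SVP in the gas phase is 15.4 kcal/mol above the minimum at the reactant end of the path, with C5-C6 at 2.29 Å (bond order 0.36), C3-C4 at 2.11 Å (0.51). The point at 49% of that stretch is not the path's end: its energy stands 56.5 kcal/mol above the minimum at the product end of the path. The step has a reaction energy of -41.1 kcal/mol in electronic energy between the minima at the two ends of the path at B3LYP-D3(BJ)/def2-SVP in the gas phase. At this level the step is more exothermic than the forecaster assumed.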